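Bonds first: in `[CH:4]#[CH:1].COC(OC)[S:7][OH:9]>>COC(OC)[S@@:7]([CH:1]=[CH2:4])=[O:9]`, C4-H9 and C1-S7 have to form and O9-H9 has to break. The step drawn here, read from left to right, is a syn addition of a sulfenic acid to an alkyne over five centres, giving the vinyl sulfoxide. Partner A is `[CH:4]#[CH:1]`, which bears C1 and C4, and partner B is `COC(OC)[S:7][OH:9]`, which bears H9, S7 and O9.

In the drawn structures, H9 sits on O9, O9 sits on S7, and S7 also bears the carbon with the two methoxy groups. C1 and C4 are joined by a triple bond, and each carries one hydrogen. In the product S7 keeps O9, drawn double there, and H9 has moved to C4. What has to be known? Do the two new bonds and the transfer of H9 share one saddle point, how far has each bond come there, which partner gives electrons, and how high is the climb?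

How long are the three bonds at that saddle point? The optimised structure has 1.50 Å for C4-H9 and 2.32 Å for C1-S7 and 1.13 Å for O9-H9 at the transition state. The ends of the path serve as yardsticks: an O9-H9 distance of 0.98 Å at the reactant end of the path, a C4-H9 distance of 1.10 Å at the product end of the path and a C1-S7 distance of 1.81 Å.

Now a measure of progress: by bond order is meant the Wiberg bond order in the IAO basis, by charge the IAO charge, at B3LYP-D3(BJ)/def2-SVP. How far has each bond come? C4-H9 has made 34% of its change in bond order at the transition state, and O9-H9 has made 34% of its change in bond order. C4-H9 and O9-H9 are about equally far along at the transition state. Turning to the carbon-sulfur bond, C1-S7 has made 47% of its change in bond order at the transition state. And the bond between C1 and C4, drawn triple on the left and double on the right? The transition state has a bond order of 2.43 for C4-C1. Where does the saddle point lie between reactant and product? On average the three forming and breaking bonds stand at 38% of their change in bond order. This is an early transition state, and the path runs in one stage.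

Which partner gives electrons? Partner B has given up 0.19 e of charge at the transition state, and partner A has taken up 0.19 e of charge at the transition state. At S7 the path starts with a charge of 0.30 e on S7 at the reactant end of the path and reaches a charge of 0.59 e on S7 at the transition state. C4 shows a charge of -0.20 e on C4 at the reactant end of the path and then a charge of -0.34 e on C4 at the transition state.

Now the energies: what follows is electronic energy at ωB97M-V/def2-TZVP on geometries from B3LYP-D3(BJ)/def2-SVP in the gas phase, with each barrier counted from the complex of the two partners, wherever nothing else is named. What does it cost to bend each partner into shape? The electronic distortion energy of partner A at B3LYP-D3(BJ)/def2-SVP in the gas phase, 17.8 kcal/mol, is larger than that of partner B, 16.5 kcal/mol. Against that cost stands an electronic interaction energy of -26.6 kcal/mol between the two distorted partners at the transition state at B3LYP-D3(BJ)/def2-SVP in the gas phase. How high is the barrier? The calculation gives a barrier of 18.6 kcal/mol at ωB97M-V/def2-TZVP//B3LYP-D3(BJ)/def2-SVP in the gas phase, in electronic energy, above the complex of the two partners. And where does the step end? It ends with a reaction energy of -25.6 kcal/mol at ωB97M-V/def2-TZVP//B3LYP-D3(BJ)/def2-SVP in the gas phase, in electronic energy, between the minima at the two ends of the path.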